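`c1ccc([C:6]2=[C:2](C3OCCO3)[C:4](=[O:9])[C:10](=[O:8])[O:1]2)cc1>>[O+:8]#[C-:10].c1ccc([C:6](=[O:1])[C:2](C2OCCO2)=[C:4]=[O:9])cc1`

`Cl[C:2]1=[C:6](c2ccccc2)[O:1][C:10](=[O:8])[C:4]1=[O:9]>>[O+:8]#[C-:10].Cl[C:2]([C:6](c1ccccc1)=[O:1])=[C:4]=[O:9]`

The pair shown is made of two reactions of a single class: each time, from left to right as drawn, a loss of carbon monoxide from a furan-2,3-dione to an alpha-oxoketene.

The single change: the group on C2 is a 1,3-dioxolan-2-yl ring in the 1,3-dioxolan-2-yl member and a chlorine atom in the chloro member. On the left-hand side, each member is one molecule, a furan-2,3-dione, with a ring of five atoms. Going round that ring: O1, C10, C4, C2, C6, then O1 again. C10 carries the carbonyl oxygen O8, C4 carries the carbonyl oxygen O9, a double bond joins C2 and C6, and a phenyl group sits on C6. On the right-hand side, each member is two molecules. One is carbon monoxide, made of C10 and O8. The other is an open-chain alpha-oxoketene: C6 with its phenyl group is now a ketone carbon bearing O1, and C2 links it to the ketene unit of C4 and O9.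

Two bonds break, O1-C10 and C10-C4. C6-O1 rises to a double bond, C4-C2 rises to a double bond, C10-O8 rises to a triple bond, and C2-C6 drops to a single bond.

The changed group stands on C2 on both sides, so it sits on an atom whose bonds change. C2 is an end of neither broken bond. Its neighbour C4 is an end of C10-C4, and O1-C10 lies further off.

Both reaction energies are defined alike: the difference between the separate, relaxed molecules of the two sides, with the left-hand side subtracted; the structures of reactants and products were optimised once, at B3LYP-D3(BJ)/def2-SVP, and their harmonic frequencies come from that level too; which member has the lower, that is the more negative, reaction energy is said only for differences above 1.0 kcal/mol; the four reaction energies are computed at B3LYP-D3(BJ)/def2-SVP for the gas phase; free energy is meant at 298.15 K, with each molecule as an ideal gas at 1 atm; two product molecules have more free motion than the one reactant had, and only the free energy counts that gain of entropy.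

In electronic energy the 1,3-dioxolan-2-yl member shows a reaction energy of 23.4 kcal/mol, the chloro member one of 29.1 kcal/mol: a difference of 5.7 kcal/mol, and the 1,3-dioxolan-2-yl member lies lower.

The 1,3-dioxolan-2-yl member has a reaction energy of 6.8 kcal/mol in free energy, the chloro member one of 13.7 kcal/mol; the 1,3-dioxolan-2-yl member's reaction energy is the lower of the two, by 6.9 kcal/mol.

The difference, the chloro member's reaction energy less the 1,3-dioxolan-2-yl member's, is what a formal exchange would cost or give: the chloro member's reaction forwards together with the 1,3-dioxolan-2-yl member's backwards.

The shifts from electronic energy to free energy are -16.6 kcal/mol (the 1,3-dioxolan-2-yl member) and -15.4 kcal/mol (the chloro member); the difference between the two changes by 1.2 kcal/mol, from +5.7 kcal/mol to +6.9 kcal/mol.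

For this class the count runs over 387 pairs, which draw on 281 reactions: a reaction energy shifts by 15.7 kcal/mol in the median, a difference by 0.3 kcal/mol (sizes only); eight in ten differences change by 0.6 kcal/mol at most; for the 227 pairs that can be ranked in electronic energy, the ranking in free energy is the same in 219, reversed in none and too close to call in 8; this pair is one of the pairs counted for the class.

Looking ahead to the next pair of this class, carry the difference in electronic energy over unchanged; eight times out of ten the difference in free energy lies within 0.6 kcal/mol of that; of the 227 ranked pairs the ranking survives in 219; a difference changes by 0.3 kcal/mol in the median, a reaction energy on its own shifts by 15.7 kcal/mol: at least twice as much; whether the harmonic treatment is right in itself, these counts do not say.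

This pair's own difference changes by 1.2 kcal/mol between the two settings, outside the rule's 0.6 kcal/mol; the ranking is the same both times: the 1,3-dioxolan-2-yl member lies lower in electronic energy and in free energy.

How often such an estimate holds was counted on some computed cases of the class; for further cases it may hold less often.

B3LYP-D3(BJ)/def2-SVP puts the electronic reaction energies too high: on the same geometries ωB97M-V/def2-TZVP gives +15.3 kcal/mol for the 1,3-dioxolan-2-yl member and +19.8 kcal/mol for the chloro member.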